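Which bonds change when these two molecules react, and how far is the barrier of the step corrected?

In `C[C:9]#[C:7]C` each carbon of the triple bond, C7 and C9, bears one methyl group. In `Clc1cccc([S:4][OH:2])c1` the sulfur S4 bears an aromatic ring, which carries a chlorine meta to sulfur, and the oxygen O2, which carries the hydrogen H2. The reaction as drawn is `C[C:9]#[C:7]C.Clc1cccc([S:4][OH:2])c1>>C/[CH:9]=[C:7](\C)[S@@:4](c1cccc(Cl)c1)=[O:2]`. The step drawn here, read from left to right, is a syn addition of a sulfenic acid to an alkyne over five centres, giving the vinyl sulfoxide.

Two bonds form and one breaks. O2-H2 breaks, and H2 leaves oxygen for carbon as C9-H2 forms. C7-S4 forms at the other carbon of the triple bond. C9-C7, a triple bond in the alkyne, is drawn as a double bond in the product. The sulfur-oxygen bond, single in the acid, is drawn double in the product. The new alkene carbons each bear a methyl group, with S4 on C7 and the former H2 on C9, while S4 now bears the aromatic ring, O2 and C7.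

Both barriers start from the separated molecules; B3LYP-D3(BJ)/def2-SVP, gas phase, is the level of geometries, harmonic frequencies and energies alike; in this class two molecules meet at the saddle point. No vibration is ever at rest; what all of them keep at absolute zero is the zero-point energy, and its change enters the barrier. For this step the calculation gives 10.0 kcal/mol in electronic energy and 8.5 kcal/mol with zero-point energy: its correction is -1.5 kcal/mol. Counted over 338 of the class's steps, the correction has a median of -1.3 kcal/mol; the middle four fifths reach from -1.6 kcal/mol to -0.7 kcal/mol; the step told here lies inside that range. Taking 1.3 kcal/mol off the electronic barrier of each of these steps gave the one with zero-point energy to within 0.6 kcal/mol in at least four cases in five: the margin to keep. Here: 10.0 kcal/mol less 1.3 kcal/mol leaves 8.7 kcal/mol, against 8.5 kcal/mol computed: 0.2 kcal/mol apart, inside the margin.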